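Look first at what the drawings settle. The isopropoxy member is `C=CC[N+:3](=[CH2:9])[O-:8].CC(C)O[CH:5]=[CH2:7]>>C=CC[N:3]1[CH2:9][CH2:7][C@@H:5](OC(C)C)[O:8]1`. The dimethylcarbamoyl member is `C=CC[N+:3](=[CH2:9])[O-:8].CN(C)C(=O)[CH:5]=[CH2:7]>>C=CC[N:3]1[CH2:9][CH2:7][C@@H:5](C(=O)N(C)C)[O:8]1`. One partner is the same in both, with N3 bearing O8, the methylene carbon C9 and an allyl group. The other partner is an alkene with a bare methylene end, C7, and a carbon, C5, that carries the group. Two bonds form, C9-C7 and O8-C5. The product holds a ring of five atoms.

What exactly is changed? One group, and it stands on C5, an atom that gains a bond. In the isopropoxy member an oxygen links the group to C5; in the dimethylcarbamoyl member a carbonyl carbon does.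

What should that change do to the barrier? The forecaster reasoned that the isopropoxy group would give electrons to the double bond. It expected C7 to become rich in electrons and C5 poor, and it thought this would suit the pairing of C9 with C7 and of O8 with C5. The forecaster judged the dimethylcarbamoyl group to be a weak acceptor. It expected the carbonyl to pull on the alkene less than an ester or ketone would. The forecaster thought that O8 closing on the carbonyl-bearing C5 would be a poor electronic match. The forecaster expected the isopropoxy member to have the lower barrier, and it guessed a figure for the gap.

Unless something else is named, barriers are counted from the separated molecules and given in electronic energy, in the gas phase, at ωB97M-V/def2-TZVP//B3LYP-D3(BJ)/def2-SVP. On the order of the two barriers, the blind forecast that the isopropoxy member would have the lower barrier does not hold: the barrier in electronic energy above the separated molecules at ωB97M-V/def2-TZVP//B3LYP-D3(BJ)/def2-SVP in the gas phase for the dimethylcarbamoyl member, 4.9 kcal/mol, is lower than that for the isopropoxy member, 10.3 kcal/mol. The blind forecast of 2.0 kcal/mol for the gap by which the isopropoxy member would lie below the other, both barriers taken in electronic energy above the separated molecules at ωB97M-V/def2-TZVP//B3LYP-D3(BJ)/def2-SVP in the gas phase, came out 7.4 kcal/mol too large. How large is the difference, read from one member to the other? In the calculation, the barrier in electronic energy above the separated molecules at ωB97M-V/def2-TZVP//B3LYP-D3(BJ)/def2-SVP in the gas phase of the isopropoxy member lies 5.4 kcal/mol above that of the dimethylcarbamoyl member.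

A barrier is one number. What has to be known next is how each transition state is built, bond by bond. The charges are IAO charges and the bond orders are of Wiberg's kind, in the IAO basis, at B3LYP-D3(BJ)/def2-SVP. The group stands on C5, and O8-C5 closes on that atom. How long is this bond in each member? The two members are about the same in the O8-C5 distance and the charge on C9, all at the transition state. And C9-C7, which forms at the other alkene carbon? C9-C7 at the transition state of the dimethylcarbamoyl member, 2.06 Å, is shorter than that bond at the transition state of the isopropoxy member, 2.15 Å. Where does each transition state stand on the path? The transition state is early in both members. And where does each step end? The reaction energy in electronic energy between the separate, relaxed molecules of the two sides at ωB97M-V/def2-TZVP//B3LYP-D3(BJ)/def2-SVP in the gas phase for the dimethylcarbamoyl member, -37.7 kcal/mol, is higher than that for the isopropoxy member, -40.8 kcal/mol.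

Which charges differ, then? Begin at C5, the atom that carries the group: the charge on C5 at the transition state of the isopropoxy member, 0.11 e, is more positive than that at the transition state of the dimethylcarbamoyl member, -0.15 e. On O8, the atom that bonds to C5, the charge on O8 at the transition state of the dimethylcarbamoyl member, -0.43 e, is more positive than that at the transition state of the isopropoxy member, -0.50 e. That leaves C7, the alkene carbon that bonds to C9: the charge on C7 at the transition state of the dimethylcarbamoyl member, -0.28 e, is more positive than that at the transition state of the isopropoxy member, -0.36 e. Does the charge on C7 go along with the barrier here?

In this pair the lower barrier in electronic energy above the separated molecules at ωB97M-V/def2-TZVP//B3LYP-D3(BJ)/def2-SVP in the gas phase goes with the less negative charge on C7 at the transition state.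

One more energy remains to be looked at, from the method behind the geometries. The barrier in electronic energy above the separated molecules at B3LYP-D3(BJ)/def2-SVP in the gas phase for the isopropoxy member, 4.5 kcal/mol, is higher than that for the dimethylcarbamoyl member, -1.8 kcal/mol.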